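`[H]/N=[CH:3]/[NH:4]C(N)(N)OC`

Notes for later, starting from the drawing. C3 carries one hydrogen, H3, and a double bond to a terminal imine nitrogen, and that nitrogen has a hydrogen of its own. Next to C3, joined by a single bond, stands N4. N4 carries one hydrogen, H4, and its third bond goes to a saturated carbon that holds two amino groups and a methoxy group. That carbon has no hydrogen on it. The step with its labels: `[H]/N=[CH:3]/[NH:4]C(N)(N)OC>>COC(N)(N)[N:4]=[C:3]=N.[H][H]`. What is called its class here: steps of two public data sets, computed anew, whose bonds form, break and change in order between the same elements and in the same pattern as this one's.

The reactant is a single molecule, an amidine: C3 lies between the imine nitrogen and N4, and the substituent on N4 is the saturated carbon with its three groups. The two hydrogens that react stand on neighbouring atoms, one on C3 and one on N4. Four bonds change in this step. C3-H3 breaks. N4-H4 breaks. H4-H3 forms, and this new bond makes the second product, molecular hydrogen, out of H3 and H4. N4-C3 rises to a double bond. At the saddle point the reacting atoms H3, C3, N4 and H4 form a ring of four atoms.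

What is new in the larger product is the second double bond at C3, which gives a carbodiimide: C3 now bears two nitrogens by double bonds and no hydrogen, and N4 now bears C3 and the saturated carbon and no hydrogen. Untouched by these changes are the two amino groups, the methoxy group and the hydrogen on the terminal nitrogen.

Geometries from B3LYP-D3(BJ)/def2-SVP; on them electronic energies in the gas phase, barriers from the minimum at the reactant end of the path. From B3LYP/def2-SVP to B3LYP-D3(BJ)/def2-SVP this step's barrier goes from 91.9 kcal/mol to 91.8 kcal/mol: by -0.1 kcal/mol. Over 52 steps of the class, computed alike, that change has a median of -0.4 kcal/mol; its middle eight tenths run from -0.8 kcal/mol to -0.1 kcal/mol: this step lies at the upper edge of that span. A small median move, -0.4 kcal/mol: what counts on a next step of this class computed alike is the allowance, 0.4 kcal/mol around the barrier at B3LYP/def2-SVP with the median added: it held in eight of ten or more of these steps. On this step itself 91.9 kcal/mol with the median added gives 91.5 kcal/mol, 0.3 kcal/mol from the 91.8 kcal/mol at B3LYP-D3(BJ)/def2-SVP: within that allowance; with nothing added the two barriers lie 0.1 kcal/mol apart; this step is itself among the 52 steps counted.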